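`[O:1]=[CH2:4].CO[CH:7]([NH2:2])[CH2:3]N`

On C7 of the second reactant sit a methoxy group, the amino nitrogen N2 and one hydrogen; its neighbour C3 is a methylene carbon with an amino group of its own. The first reactant is formaldehyde: C4 bears two hydrogens and a double bond to O1. The reaction as drawn is `[O:1]=[CH2:4].CO[CH:7]([NH2:2])[CH2:3]N>>[H]/[N:2]=[CH:7]/OC.N[CH2:3][CH2:4][OH:1]`. A class here gathers steps in which the same bonds change; in this step a carbon-carbon bond forms, a hydrogen-oxygen bond forms, a carbon-carbon bond breaks, a hydrogen-nitrogen bond breaks, a carbon-nitrogen single bond becomes a double bond and a carbon-oxygen double bond becomes a single bond; its fellow members are steps that start from two molecules, from a public data set, recomputed here. Membership goes by the changing bonds and by which of them share an atom, not by what else the molecules bear; the largest member has 10 non-hydrogen atoms.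

What happens to the carbon skeleton? C3-C7 breaks and C4-C3 forms, which passes the methylene carbon C3, with its amino group, from C7 over to C4.

Where does the hydrogen H2 go? It passes from nitrogen to oxygen: H2-N2 breaks and O1-H2 forms.

What becomes of the two polar bonds? C7-N2 rises to a double bond, and C4-O1 drops to a single bond.

What shape do the reacting atoms take at the saddle point? They form a ring of six atoms.

What comes out? An imidate with one hydrogen left on N2, and ethanolamine, with a hydroxyl group on C4 and an amino group on C3.

Barriers from the separated molecules, in electronic energy, in the gas phase, on geometries optimised at B3LYP-D3(BJ)/def2-SVP.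

+2.3 kcal/mol: by so much this step's barrier moves from M06-2X/def2-TZVP, 64.3 kcal/mol, to ωB97M-V/def2-TZVP, 66.6 kcal/mol. The class's own record, 98 steps computed alike: a median move of +1.6 kcal/mol, eight of ten from +0.6 kcal/mol to +2.7 kcal/mol: this step lies inside that span. Add the class's median to a barrier at M06-2X/def2-TZVP: in eight of ten or more of these steps the sum lay within 1.1 kcal/mol of the barrier at ωB97M-V/def2-TZVP; on a next step of the class allow for as much. Taken as it is, this step's barrier at M06-2X/def2-TZVP misses the one at ωB97M-V/def2-TZVP by 2.3 kcal/mol; the class's median added gives a sum of 65.9 kcal/mol, 0.7 kcal/mol away: within the allowance. This step belongs to the 98 steps counted.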